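Which groups sit on the reacting atoms as drawn? The step is drawn as `CC(=O)OC[N+:8]([B-:9](F)(F)[CH2:2][CH:7]=[CH2:4])=[CH2:3]>>CC(=O)OC[N:8]([B:9](F)F)[CH2:3][CH2:4][CH:7]=[CH2:2]`, with the reactant on the left and the product on the right.

The step drawn here, read from left to right, is a transfer of the allyl group from boron to the imine carbon within the adduct of an allylborane with an imine, over a ring of six, giving an aminoborane.

What does the left side carry? The reactant is one neutral molecule with two formal charges: plus on N8 and minus on B9, two atoms bonded directly to each other. B9 holds two fluorines and the allyl group, which is attached through its methylene carbon C2 and has its double bond between C7 and the methylene end C4. N8 bears an acetoxymethyl group, and its double bond runs to C3, a methylene end with no substituent.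

What does the right side carry? The product is also one molecule, with no formal charge on N8 or B9. N8 now bears a chain of four carbons, from C3 out to C2, which ends in a double bond. B9 has three neighbours.

Which bonds are new and which are gone? C4-C3 forms, a new carbon-carbon bond between the two methylene ends. C2-B9 breaks. C7-C2 rises to a double bond, and C4-C7 drops to a single bond. N8-C3 drops to a single bond.

Each reaction energy is the difference between the reactant and the product, each at its lowest located minimum: what the product side has, less what the reactant side has; the class is one in which one molecule becomes another; energies, geometries and harmonic frequencies alike come from B3LYP-D3(BJ)/def2-SVP, gas phase.

This step has an electronic reaction energy of -27.3 kcal/mol; with zero-point energy it stands at -25.4 kcal/mol: a correction of +1.9 kcal/mol.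

The correction is a change in zero-point energy, the energy that every vibration keeps even at absolute zero: no molecule is gained or lost here, so the correction reflects stiffer or softer vibrations, not more or fewer of them.

Over all 17,607 computed steps in which one molecule becomes another, whatever their class, none larger than 26 non-hydrogen atoms, the median of the corrections is 0.0 kcal/mol and four in five fall between -0.9 kcal/mol and +1.9 kcal/mol; where no class is known, the rule by the count of molecules adds nothing to the electronic reaction energy; keep a margin of 1.9 kcal/mol.

+1.8 kcal/mol is the median correction of 192 counted steps of this one class; four in five of them lie from +1.5 kcal/mol to +2.1 kcal/mol; this step's own correction lies inside that range.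

With the class known, add 1.8 kcal/mol to a further step's electronic reaction energy to get the one with zero-point energy, with a margin of 0.3 kcal/mol (how far that range reaches from its median: at least four in five of the counted steps stay within that margin); what the margin covers is the correction's spread, not the error of a reaction energy.

Here the rule by the count of molecules leaves -27.3 kcal/mol as it stands, and the calculation gives -25.4 kcal/mol: a gap of 1.9 kcal/mol, inside that rule's margin of 1.9 kcal/mol.

The class's rule on this step: -27.3 kcal/mol plus 1.8 kcal/mol gives -25.5 kcal/mol, which lies 0.1 kcal/mol from the computed -25.4 kcal/mol, inside the class's margin of 0.3 kcal/mol; of the two the class's rule lands nearer.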